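The bond to be made in `CO[C+]([CH:2]=[CH2:8])/[CH:6]=[CH:1]/F>>COC1=[CH:6][C@H:1](F)[CH2:8][CH+:2]1` is C8-C1. C8-C2 drops to a single bond, and C6-C1 drops to a single bond.

As drawn, from left to right, this step is a 4 pi electrocyclic ring closure of a pentadienyl cation.

What is the reactant? It is an open cation with a chain of five carbons: C8, C2, a central carbon, C6 and C1. The central carbon has no label. It carries the formal positive charge and a methoxy group, and it is bonded to both C2 and C6. On one side, C2 bears one hydrogen and is doubly bonded to C8. On the other side, C6 bears one hydrogen and is doubly bonded to C1.

What sits at the two ends of the chain, where the new bond has to form? C8 is a methylene end, with two hydrogens and no other group. C1 bears one hydrogen and a fluorine. The fluorine therefore stands directly on a reacting atom, while the methoxy group stands on the central carbon, between C2 and C6.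

What is new in the product? The new C8-C1 bond closes a ring of five carbons. C8 is now a ring methylene, and C1 is a ring carbon bearing hydrogen and fluorine, drawn as a stereocentre. The methoxy-bearing ring carbon carries a double bond to C6. The formal positive charge is drawn on C2, which keeps its one hydrogen.

Barriers from the reactant at its lowest located minimum, in electronic energy, in the gas phase, on geometries optimised at B3LYP-D3(BJ)/def2-SVP. The barrier of this step: 23.8 kcal/mol at B3LYP/def2-SVP; 23.2 kcal/mol at B3LYP-D3(BJ)/def2-SVP; the move, -0.6 kcal/mol. That move has a median of -1.3 kcal/mol in its class (188 steps computed alike) and runs from -2.4 kcal/mol to -0.2 kcal/mol in eight of ten: this step lies inside that span. The barrier at B3LYP/def2-SVP with the class's median added came within 1.1 kcal/mol of the barrier at B3LYP-D3(BJ)/def2-SVP in eight of ten or more of these steps: allow for as much on a next step of the class. This step's own sum, 22.5 kcal/mol, misses its barrier at B3LYP-D3(BJ)/def2-SVP by 0.7 kcal/mol: within the allowance; taken as it is, the barrier at B3LYP/def2-SVP misses that at B3LYP-D3(BJ)/def2-SVP by 0.6 kcal/mol; this step is one of the 188 steps counted.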